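`C[C@:7]1(F)[CH:4]=[CH:8][O:3]1`

What has to happen to the bonds O3-C7, O3-C8, C4-C7 and C8-C4 in `C[C@:7]1(F)[CH:4]=[CH:8][O:3]1>>C/[C:7](F)=[CH:4]/[CH:8]=[O:3]`? As drawn, from left to right, this step is a four-electron ring opening of a 2H-oxete. O3-C7 breaks, and it is the one bond that breaks; no pair of atoms acquires a bond it lacked in the reactant. The other three bonds exist on both sides of the arrow and differ in order: O3-C8 rises to a double bond, C4-C7 rises to a double bond, and C8-C4 drops to a single bond.

The reactant is a ring of four atoms, O3, C7, C4 and C8, with its one double bond between C4 and C8. O3 carries nothing beyond its two ring bonds, one to C7 and one to C8. C7 is the saturated ring carbon: besides O3 and C4 it bears a methyl group and a fluorine atom, and it is drawn as a stereocentre. C4 and C8 bear one hydrogen each, and the carbon-hydrogen bonds at these two atoms are untouched in the drawn change. The methyl group and the fluorine atom stay on C7. Neither structure carries a formal charge, and both hold the same atoms, so the drawn change is an isomerisation of one molecule.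

The product is an open-chain unsaturated aldehyde, with O3 as its carbonyl oxygen and C7 as an alkene carbon bearing the methyl group and the fluorine atom; the stereocentre of the reactant is gone at C7, and the structure is drawn with the methyl group and C8 on opposite sides of C4-C7.

B3LYP-D3(BJ)/def2-SVP, gas phase, for energies, geometries and harmonic frequencies alike; in this class one molecule passes through the saddle point, and both barriers count from the reactant at its lowest located minimum. The energy that vibrations keep at absolute zero, the zero-point energy, differs between starting point and saddle point: that difference is added. In electronic energy 25.4 kcal/mol, with zero-point energy 23.5 kcal/mol: this reaction's correction comes to -1.9 kcal/mol. Four in five of 212 counted reactions of the class show a correction from -2.0 kcal/mol to -1.3 kcal/mol, median -1.8 kcal/mol. For a further reaction of the class: its electronic barrier less 1.8 kcal/mol, margin 0.5 kcal/mol: enough in at least four of five counted reactions. For this reaction the median correction gives 23.6 kcal/mol, the computed barrier 23.5 kcal/mol: a gap of 0.1 kcal/mol, inside the margin.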